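`CC[S:5]([CH2:2][CH3:1])=[N:6]S(=O)(=O)c1ccccc1Cl`

Sulfur S5 of `CC[S:5]([CH2:2][CH3:1])=[N:6]S(=O)(=O)c1ccccc1Cl` carries two ethyl groups and a doubly bonded nitrogen, N6. One of the ethyl groups holds the reacting carbons: C2 is its methylene carbon, bonded to S5, and C1 is its methyl carbon, which bears H1. N6 carries a sulfonyl group, whose sulfur is bonded to a benzene ring with a chlorine on the neighbouring ring carbon. The whole step as drawn is `CC[S:5]([CH2:2][CH3:1])=[N:6]S(=O)(=O)c1ccccc1Cl>>[CH2:1]=[CH2:2].CC[S:5][NH:6]S(=O)(=O)c1ccccc1Cl`.

As drawn, from left to right, this step is a syn elimination of a sulfilimine over five centres, the nitrogen taking the beta hydrogen, giving an alkene and a sulfenamide.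

Which molecules stand on the product side? There are two. The smaller is ethene, `[CH2:1]=[CH2:2]`, made of C1, C2 and their four remaining hydrogens. The other is the sulfenamide `CC[S:5][NH:6]S(=O)(=O)c1ccccc1Cl`, in which S5 bears an ethyl group and a single bond to N6, while N6 bears the former H1 and the sulfonyl group.

Which bonds are new, and which are gone? H1-N6 forms, as H1 passes from C1 to N6. H1-C1 breaks. C2-S5 breaks. C1-C2 rises to a double bond. The sulfur-nitrogen bond is drawn double in the sulfilimine and single in the sulfenamide.

What surrounds the reacting atoms as drawn? Neither C1 nor C2 bears any group other than hydrogen beyond the atoms already named. S5 has three neighbouring atoms on the left and two on the right. N6 has two neighbouring atoms on the left and three on the right.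

A reaction energy is the difference between the separate, relaxed molecules of the two sides; one set of geometries, optimised at B3LYP-D3(BJ)/def2-SVP, serves both levels; electronic energies in the gas phase are used throughout.

This step's reaction energy is 1.9 kcal/mol at B3LYP-D3(BJ)/def2-SVP and 5.5 kcal/mol at B3LYP-D3(BJ)/def2-TZVP, a shift of +3.6 kcal/mol.

For this class (95 counted steps), the median shift is +3.6 kcal/mol, with eight of ten between +2.5 kcal/mol and +4.8 kcal/mol; this step, one of those counted, lies inside that span.

As to a further step of the class, the class's rule gives that step's reaction energy at B3LYP-D3(BJ)/def2-TZVP as the one at B3LYP-D3(BJ)/def2-SVP plus 3.6 kcal/mol, give or take 1.2 kcal/mol, that span's farthest reach from its median; such a margin covers the move from one level to the other and says nothing of the error left at the second.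

Worked on this step, 1.9 kcal/mol plus 3.6 kcal/mol makes 5.5 kcal/mol: the value at B3LYP-D3(BJ)/def2-TZVP, to the tenth; if the 3.6 kcal/mol is left out, the gap comes to 3.6 kcal/mol.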